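`C/[C:7](N)=[C:6](N)\[C:8](C)=[N:4]\N`

Let us start with what sits on the board. We have an open chain of four atoms, running C7, C6, C8, N4, with a double bond at each end and a single bond in the middle. Every one of these atoms carries something. C7 bears a methyl group and an amino group, C6 bears an amino group, C8 bears a methyl group, and N4 bears an amino group of its own, so N4 is bonded to a second nitrogen. Here is the reaction we want to think through: `C/[C:7](N)=[C:6](N)\[C:8](C)=[N:4]\N>>C[C@@:7]1(N)[N:4](N)[C:8](C)=[C:6]1N`.

Reading across the arrow, we count the changes. C7-N4 forms, and that new bond joins the two ends of the chain, so a four-membered ring of C7, C6, C8 and N4 closes. C6-C7 drops to a single bond, C8-N4 drops to a single bond, and C6-C8 rises to a double bond. In the drawn product, C7 is a stereocentre that holds its methyl group and its amino group in the ring.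

What should such a closure cost, if we go by the structures alone? The forecaster judged this a four-electron electrocyclization of a diene-like chain. It reasoned that the new bond would be paid for with the conjugation of the whole chain. The forecaster expected a four-membered ring with two saturated ring atoms to be costly, and it reasoned that the reaction would be clearly uphill. In the forecaster's view an uphill closure should place the transition state late on the path. The forecaster reasoned that the amino groups on C7 and C6 would lower the barrier somewhat. It expected the amino group on N4 and the methyl group on C7 to add cost at the closing ends. The forecaster concluded that the two effects would leave the closure costly, and that a single concerted stage with no intermediate would carry it.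

Now we walk the path. For the energies along it, barriers are counted from the minimum at the reactant end of the path; unless something else is named they are given in electronic energy, in the gas phase, at B3LYP-D3(BJ)/def2-SVP. And for the bonds, by bond order is meant the Wiberg bond order in the IAO basis.

Our first stop on the climb is the distance between C7 and N4, the two atoms that close the ring. 49% into the stretch of the path in which the bonds change, the electronic energy at B3LYP-D3(BJ)/def2-SVP in the gas phase stands at 31.8 kcal/mol above the minimum at the reactant end of the path; C7-N4 is 2.14 Å long (bond order 0.34).

How high does the transition state stand? The calculation gives a 32.9 kcal/mol barrier in electronic energy above the minimum at the reactant end of the path at B3LYP-D3(BJ)/def2-SVP in the gas phase. Beside it stands a 32.6 kcal/mol barrier in electronic energy above the minimum at the reactant end of the path at ωB97M-V/def2-TZVP//B3LYP-D3(BJ)/def2-SVP in the gas phase. The blind forecast of 42.0 kcal/mol for the barrier in electronic energy above the minimum at the reactant end of the path at B3LYP-D3(BJ)/def2-SVP in the gas phase came out 9.1 kcal/mol too high.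

Where on the stretch does that transition state lie? The transition state lies at 61% of the stretch of the path in which the bonds change. For the closing bond, C7-N4 reaches half of its change at 61% of that stretch. On the position of the saddle point, the blind forecast that the transition state would be late does not hold: judged by how far the bond changes have come, the transition state is central.

What about the shape of the whole profile? The forecast that the path would run in one stage holds: the path runs in one stage.

On the far side of the transition state we look once more at the distance between C7 and N4. 99% into the stretch of the path in which the bonds change, the electronic energy at B3LYP-D3(BJ)/def2-SVP in the gas phase stands at 23.9 kcal/mol above the minimum at the reactant end of the path; C7-N4 is 1.58 Å long (bond order 0.84). At 99% of that stretch the path is not yet at its end: the energy there lies 2.9 kcal/mol above the minimum at the product end of the path. The step comes with a 21.0 kcal/mol reaction energy in electronic energy between the minima at the two ends of the path at B3LYP-D3(BJ)/def2-SVP in the gas phase.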